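What catches the eye of somebody who sees only the structures in `Cn1cc[n:9]c1.C1CC[CH:5]([Cl:3])CC1>>Cn1cc[n+:9]([CH:5]2CCCCC2)c1.[Cl-:3]` is a nitrogen with no group on it in the five-membered ring, and a chlorine on the six-membered carbon ring.

As drawn, from left to right, this step is a Menshutkin-type alkylation of an azine or azole at nitrogen by an alkyl halide.

Partner A is `Cn1cc[n:9]c1`, which bears N9, and partner B is `[Cl:3][CH:5]1CCCCC1`, which bears Cl3 and C5. Two bonds change in this drawing: N9-C5 forms and C5-Cl3 breaks. The product is a ring cation with the cyclohexyl group on N9, and chloride leaves as the anion.

The forecaster reasoned that N9 would attack C5 from the side opposite Cl3. It thought that the nitrogen lone pair should be a good nucleophile. The forecaster judged C5 to be the difficult end of the reaction. The forecaster argued that the two methylenes beside C5 would stand in the way of the approach. It expected the ring to have to flatten at C5. The forecaster judged chloride to be an adequate leaving group and nothing more. A neutral nucleophile meeting a neutral chloride should create charge along the path, and the forecaster thought the medium would only partly make up for that. The forecaster concluded that these costs would set the height of the barrier, with the price of bringing two molecules together on top.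

For the geometry, the forecaster reasoned that C5-Cl3 would have to stretch before N9-C5 gained much bonding. It pictured C5 as close to planar at the top of the path. The forecaster concluded that a stretched C5-Cl3 and an unfinished N9-C5 would make a central transition state.

Now to the calculation, starting with the bonds, the part a chemist can draw. It locates a saddle point with a single imaginary frequency of 296i cm-1, and the path runs in one stage. The bond that has to go enters with a C5-Cl3 distance of 1.87 Å at the reactant end of the path. Stretched out, the same bond stands at a C5-Cl3 distance of 2.59 Å at the transition state. The forecast of 2.45 Å for C5-Cl3 turned out 0.14 Å too short, which counts as a hit.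

The new bond finishes with an N9-C5 distance of 1.48 Å at the product end of the path. In the making, the same bond shows an N9-C5 distance of 2.35 Å at the transition state. As for the new bond, the forecast of 2.05 Å for N9-C5 turned out 0.30 Å too short.

Distances are one ruler and bond orders are another, and here by bond order is meant the Wiberg bond order in the IAO basis, by charge the IAO charge, at B3LYP-D3(BJ)/ma-def2-SVP (with p functions on hydrogen). The optimised structure carries a bond order of 0.23 for N9-C5 at the transition state and a bond order of 0.31 for C5-Cl3. Set against the ends of the path, N9-C5 has covered 24% of the way to its product bond order, and C5-Cl3 has covered 66% of the way to its product bond order. On average the two forming and breaking bonds stand at 45% of their change in bond order. On the look of the structure at the top, the blind forecast that the transition state would be central holds: this is a central transition state. Along the path N9-C5 lags behind C5-Cl3, with a synchronicity of 0.54 at the transition state. Turning to the vibration that carries the molecules across, of the stretching of the two forming and breaking bonds in the imaginary mode, N9-C5 makes up 47%.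

The energies come next, and their footing is this: the setting, unless another is named: free energy (harmonic, 1 M), ωB97M-V/def2-TZVP//B3LYP-D3(BJ)/ma-def2-SVP (with p functions on hydrogen), a conductor-like polarizable continuum model of acetonitrile, with a barrier measured from the separated molecules; the geometries were optimised in that medium too. Getting each partner into its shape for the crossing has a price, and the electronic distortion energy of partner A at B3LYP-D3(BJ)/ma-def2-SVP (with p functions on hydrogen) in a conductor-like polarizable continuum model of acetonitrile, 0.2 kcal/mol, is smaller than that of partner B, 22.1 kcal/mol. Against that price stands an electronic interaction energy of -6.2 kcal/mol between the two distorted partners at the transition state at B3LYP-D3(BJ)/ma-def2-SVP (with p functions on hydrogen) in a conductor-like polarizable continuum model of acetonitrile. On the orbital side, the gap from the HOMO of partner B to the LUMO of partner A at B3LYP-D3(BJ)/ma-def2-SVP (with p functions on hydrogen), 8.1 eV, is larger than the gap from the HOMO of partner A to the LUMO of partner B at B3LYP-D3(BJ)/ma-def2-SVP (with p functions on hydrogen), 6.6 eV.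

Across the whole step the books close with a -8.9 kcal/mol reaction energy between the separate, relaxed molecules of the two sides, in free energy (harmonic, 1 M) at ωB97M-V/def2-TZVP//B3LYP-D3(BJ)/ma-def2-SVP (with p functions on hydrogen) in a conductor-like polarizable continuum model of acetonitrile. Last comes the climb itself, beginning with a barrier that comes to 16.0 kcal/mol above the separated molecules, in electronic energy at B3LYP-D3(BJ)/ma-def2-SVP (with p functions on hydrogen) in a conductor-like polarizable continuum model of acetonitrile. The barrier in free energy (harmonic, 1 M) above the separated molecules in a conductor-like polarizable continuum model of acetonitrile, always with the saddle point and the minima on both sides as optimised at B3LYP-D3(BJ)/ma-def2-SVP (with p functions on hydrogen), comes to 23.6 kcal/mol at B3LYP-D3(BJ)/ma-def2-SVP (with p functions on hydrogen), 26.9 kcal/mol at B3LYP-D3(BJ)/def2-TZVP, 31.5 kcal/mol at PBE0-D3(BJ)/def2-TZVP, 31.7 kcal/mol at ωB97X-D/def2-TZVP and 31.6 kcal/mol at ωB97M-V/def2-TZVP. The blind forecast of 30.0 kcal/mol for the barrier in free energy (harmonic, 1 M) above the separated molecules at ωB97M-V/def2-TZVP//B3LYP-D3(BJ)/ma-def2-SVP (with p functions on hydrogen) in a conductor-like polarizable continuum model of acetonitrile turned out 1.6 kcal/mol too low, which counts as a hit.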